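On the left of `C[Si](C)(C)O[C@@:9]1(C)[CH:7]=[CH:6][C:4]1=O>>C[Si](C)(C)O/[C:9](C)=[CH:7]\[CH:6]=[C:4]=O`, C9 carries a methyl group and a trimethylsilyloxy group, C4 next to it carries the ketone oxygen, and C6 and C7 each carry one hydrogen. The step drawn here, read from left to right, is an electrocyclic ring opening of a cyclobutenone to a vinylketene.

The molecule on the left is a four-membered ring that holds a ketone and one carbon-carbon double bond. The ring runs from C9 through C7 and C6 to C4 and back to C9. C9 has four single bonds and is drawn as a stereocentre with a defined configuration. The molecule on the right is an open chain of the same four carbons, with the ketene oxygen at the C4 end and the methyl group and silyl ether oxygen at the C9 end. C4-C9 breaks, and no two atoms that stand apart on the left are bonded on the right. C4-C6 rises to a double bond, which gives C4 two double bonds, one to C6 and one to oxygen. C6-C7 drops to a single bond. C7-C9 rises to a double bond, and C9 is no longer a stereocentre. This double bond is drawn with a set geometry: the oxygen on C9 and the carbon C6 stand on the same side of it.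

The geometries come from B3LYP-D3(BJ)/def2-SVP and stay the same at both levels; by reaction energy is meant the difference between the reactant and the product, each at its lowest located minimum; all energies are electronic energies in the gas phase. From M06-2X/def2-TZVP to ωB97M-V/def2-TZVP this step's reaction energy goes from -9.9 kcal/mol to -7.0 kcal/mol, a shift of +2.9 kcal/mol. Among the 919 steps counted for this class, the shift has its median at +2.5 kcal/mol; +2.0 kcal/mol to +3.1 kcal/mol holds eight of ten; this step is among those counted and lies inside that span. On a further step of the class, add 2.5 kcal/mol to the value at M06-2X/def2-TZVP, and the result estimates its reaction energy at ωB97M-V/def2-TZVP, give or take 0.6 kcal/mol (how far the span above reaches from its median); the margin is on the shift between the two levels alone, not on how accurate either level is. For this step the rule yields -9.9 kcal/mol plus 2.5 kcal/mol, that is -7.4 kcal/mol; the calculation at ωB97M-V/def2-TZVP has -7.0 kcal/mol, 0.4 kcal/mol away, inside the margin.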